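Two bonds have to break in `O=[S@@:2]1[CH2:7][CH:8]=[CH:6][C@@H:5](c2ccncc2)[O:4]1>>O=[S:2]=[O:4].c1cc(/[CH:5]=[CH:6]/[CH:8]=[CH2:7])ccn1`, C7-S2 and C5-O4, and no bond has to be made between atoms that are apart in the reactant. As drawn, from left to right, this step is a retro-hetero-Diels-Alder loss of sulfur dioxide from a sultine to a diene. The reactant `O=[S@@:2]1[CH2:7][CH:8]=[CH:6][C@@H:5](c2ccncc2)[O:4]1` is a ring of six atoms, running S2, C7, C8, C6, C5, O4. S2 is a stereocentre and carries one oxygen outside the ring beside its ring bonds to C7 and O4. C7 is a methylene carbon. C8 and C6, each with one hydrogen, share the ring's double bond. C5 is the second stereocentre: it bears one hydrogen and a pyridine ring, attached through the carbon para to the pyridine nitrogen. The sulfur dioxide `O=[S:2]=[O:4]` has S2 holding O4 and the outer oxygen, and O4-S2 rises to a double bond. In the diene `[CH2:7]=[CH:8]/[CH:6]=[CH:5]/c1ccncc1`, C7-C8 and C6-C5 each rise to a double bond, and C8-C6 drops to a single bond. C7 is now a terminal methylene, and C5 keeps the pyridine ring on a double bond drawn trans. Both barriers are electronic energies in the gas phase, counted from the reactant at its lowest located minimum, on geometries from B3LYP-D3(BJ)/def2-SVP. This step's barrier is 16.6 kcal/mol at B3LYP-D3(BJ)/def2-SVP and 22.3 kcal/mol at ωB97M-V/def2-TZVP: it moves by +5.7 kcal/mol. For that change the class's median is +5.6 kcal/mol over 324 steps computed alike; eight of ten lie between +3.7 kcal/mol and +7.9 kcal/mol; this step lies inside that span. In eight of ten or more of these steps the class's median, added to the barrier at B3LYP-D3(BJ)/def2-SVP, gave the barrier at ωB97M-V/def2-TZVP to within 2.3 kcal/mol: on a next step of the class computed alike allow for that much. This step's own barriers, 16.6 kcal/mol at B3LYP-D3(BJ)/def2-SVP and 22.3 kcal/mol at ωB97M-V/def2-TZVP, differ by 5.7 kcal/mol; the sum with the median, 22.2 kcal/mol, is 0.1 kcal/mol off, within the allowance. This step is one of the 324 steps counted.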